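`O=[C:7]1[C@@H:8]2C[C@@H](Oc3ccccc3)[C@@H:5]([CH:2]=[CH:9]2)[O:6]1>>O=[C:7]=[O:6].c1ccc(O[C@@H]2C[CH:8]=[CH:9][CH:2]=[CH:5]2)cc1`

`O=[C:7]1[C@@H:8]2C[C@@H](c3ccc(Br)cc3)[C@@H:5]([CH:2]=[CH:9]2)[O:6]1>>O=[C:7]=[O:6].Brc1ccc([C@@H]2C[CH:8]=[CH:9][CH:2]=[CH:5]2)cc1`

As drawn, from left to right, either reaction is a retro-Diels-Alder loss of carbon dioxide from the bicyclic adduct of a 2-pyrone and an alkene.

The single change between the two structures is one substituent on a ring carbon: the phenoxy member has a phenoxy group there, joined through its oxygen, and the 4-bromophenyl member has a 4-bromophenyl group, joined directly through an aryl carbon, with the bromine para to that link. Everything else is the same in both members, and the labels run the same way.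

Each reactant is a bridged lactone. The bridgeheads C5 and C8 are linked by three two-atom bridges: the alkene carbons C2 and C9, the lactone atoms O6 and C7, with C7 as the carbonyl carbon, and a saturated pair, made up of a methylene carbon on the C8 side and the substituted carbon on the C5 side.

Two bonds break, C8-C7 and C5-O6, and no new link forms between atoms that were apart. C7 leaves with O6 and its carbonyl oxygen, and O6-C7 gains double-bond character. In the remaining ring, C8-C9 rises to a double bond, C2-C5 rises to a double bond, and C9-C2 drops to a single bond.

The changed group stands on neither end of a breaking bond. Its carbon is next to C5 and is joined to C8 through the methylene carbon. Each member gives carbon dioxide and a six-membered carbon ring with two conjugated double bonds, bearing the substituent on a saturated carbon.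

Both levels use one set of geometries, optimised at B3LYP-D3(BJ)/def2-SVP; either member's barrier starts from the reactant at its lowest located minimum; gaps of 1.0 kcal/mol or less are left uncalled; the kind of energy and the medium stay the same throughout: electronic energy, in the gas phase.

The barriers at M06-2X/def2-TZVP are 40.8 kcal/mol for the phenoxy member and 39.2 kcal/mol for the 4-bromophenyl member: the 4-bromophenyl member has the lower barrier, by 1.6 kcal/mol.

At ωB97M-V/def2-TZVP, the phenoxy member has a barrier of 39.8 kcal/mol and the 4-bromophenyl member one of 38.6 kcal/mol; the gap is 1.2 kcal/mol, and the lower barrier is the 4-bromophenyl member's.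

With the change of level the phenoxy member's barrier moves by -1.0 kcal/mol and the 4-bromophenyl member's by -0.6 kcal/mol: the gap (the 4-bromophenyl member's barrier less the phenoxy member's) goes from -1.6 kcal/mol to -1.2 kcal/mol and so moves by 0.4 kcal/mol.

Across 115 counted pairs of 117 reactions in this class, the median size of a barrier's move is 0.5 kcal/mol, that of a gap's move 0.1 kcal/mol; 0.2 kcal/mol or less is the move of eight gaps in ten; taken over the 29 pairs whose gap is called at M06-2X/def2-TZVP: the same order at ωB97M-V/def2-TZVP in 20, the other order in none, too close to call in 9; this pair is among those counted.

Should a further pair of this class come up, what the gap is at M06-2X/def2-TZVP serves as the estimate at ωB97M-V/def2-TZVP, and eight of ten stay within 0.2 kcal/mol of that; the barriers themselves move at least twice as far: 0.5 kcal/mol in the median against 0.1 kcal/mol; these numbers are on the change of level alone, not on how true either level is.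

Here the gap moves by 0.4 kcal/mol, which is beyond the allowance of 0.2 kcal/mol; the pair's order holds: the 4-bromophenyl member has the lower barrier at M06-2X/def2-TZVP and at ωB97M-V/def2-TZVP.

How often such an estimate holds was counted on some computed cases of the class; for further cases it may hold less often.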